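Reading the groups off the drawing, `CC[C:8](C)=[N+:1]=[N-:4].O=C[CH:2]=[CH2:9]>>CC[C@@:8]1(C)[N:1]=[N:4][C@@H:2](C=O)[CH2:9]1`, an ethyl group and a methyl group sit on C8, a formyl group sits on C2, and C9 is a methylene end with two hydrogens. As drawn, from left to right, this step is a 1,3-dipolar cycloaddition of a diazo compound to an alkene.

The diazo compound, `CC[C:8](C)=[N+:1]=[N-:4]`, offers a chain of three atoms: C8, then N1, then the terminal N4. C8 is double-bonded to N1 and N1 is double-bonded to N4, with a formal plus charge on N1 and a formal minus charge on N4. C8 carries no hydrogen, just its two alkyl groups. The alkene partner, `[CH2:9]=[CH:2]C=O`, is acrolein: C2 and C9 share the carbon-carbon double bond, C2 holds one hydrogen, and the formyl carbon is attached directly to C2, which puts its carbon-oxygen double bond next to the reacting alkene.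

Two bonds form, C8-C9 and N4-C2. Each end of the three-atom chain thus meets one alkene carbon: C8 meets the methylene end, and N4 meets the carbon with the formyl group. C8-N1 drops to a single bond, and C9-C2 drops to a single bond. The ethyl, methyl and formyl groups come through as drawn.

The product, `CC[C@:8]1(C)[CH2:9][C@H:2](C=O)[N:4]=[N:1]1`, is a neutral five-membered ring with a nitrogen-nitrogen double bond as drawn and no formal charges. C8 now bears ethyl, methyl, N1 and C9, C2 bears hydrogen, formyl, N4 and C9, and both are drawn as stereocentres.

Both barriers are electronic energies in the gas phase, counted from the complex of the two partners, on geometries from B3LYP-D3(BJ)/def2-SVP. From the separated molecules this step's barrier at B3LYP-D3(BJ)/def2-SVP reads -1.7 kcal/mol: the minus sign means that the saddle point lies below them; they first bind to a complex 7.3 kcal/mol below them, and from that complex the barriers here are counted. The depth of the complex is no sharp number here: in a double-zeta basis close partners borrow each other's basis functions, and that lowers both the complex and the transition state by a few kcal/mol against the separated molecules. This step's barrier reads 5.6 kcal/mol at B3LYP-D3(BJ)/def2-SVP and 6.1 kcal/mol at B3LYP-D3(BJ)/def2-TZVP, a move by +0.5 kcal/mol. For that change the class's median is +1.0 kcal/mol over 674 steps computed alike; eight of ten lie between +0.4 kcal/mol and +1.7 kcal/mol; this step lies inside that span. For a next step of this class computed alike: add the class's median to the barrier at B3LYP-D3(BJ)/def2-SVP and allow for 0.7 kcal/mol: in eight of ten or more of these steps the sum lay that near the barrier at B3LYP-D3(BJ)/def2-TZVP. This step's own sum, 6.6 kcal/mol, misses its barrier at B3LYP-D3(BJ)/def2-TZVP by 0.5 kcal/mol: within the allowance; taken as it is, the barrier at B3LYP-D3(BJ)/def2-SVP misses that at B3LYP-D3(BJ)/def2-TZVP by 0.5 kcal/mol; this step is one of the 674 steps counted.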